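What should I allow for when I read the barrier of this step, and does the step go with its class?

Start with the drawing: `O=C1CC[N+:1](=[CH2:5])[N-:7]1.C/[CH:9]=[CH:2]\C=O>>C[C@@H:9]1[CH2:5][N:1]2CCC(=O)[N:7]2[C@@H:2]1C=O`.

The step drawn here, read from left to right, is a 1,3-dipolar cycloaddition of an azomethine imine to an alkene.

Look at what sits on the reacting atoms. In the dipole `[CH2:5]=[N+:1]1CCC(=O)[N-:7]1`, C5 is a methylene end, doubly bonded to N1, which carries the formal positive charge. N1 stands in a five-membered ring beside N7, which carries the formal negative charge and is bonded to the ring's carbonyl carbon. In the alkene `C/[CH:9]=[CH:2]\C=O`, C9 bears a methyl group and a hydrogen, C2 bears a formyl group and a hydrogen, and the methyl and formyl groups are drawn on the same side of the double bond. Two bonds form: C5-C9 joins the methylene end to the methyl-bearing carbon, and N7-C2 joins the negatively charged nitrogen to the formyl-bearing carbon. C5-N1 drops to a single bond, and so does C9-C2. The product `C[C@@H:9]1[CH2:5][N:1]2CCC(=O)[N:7]2[C@@H:2]1C=O` has a new five-membered ring of N1, C5, C9, C2 and N7, which shares both nitrogens with the original ring; both nitrogens are neutral, and C9 and C2 are stereocentres.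

Both barriers are electronic energies in the gas phase, counted from the separated molecules, on geometries from B3LYP-D3(BJ)/def2-SVP. This step's numbers are for its exo transition state.

From B3LYP-D3(BJ)/def2-SVP to B3LYP-D3(BJ)/def2-TZVP this step's barrier goes from 2.6 kcal/mol to 7.3 kcal/mol: by +4.7 kcal/mol.

That move has a median of +4.9 kcal/mol in its class (339 steps computed alike) and runs from +3.8 kcal/mol to +6.1 kcal/mol in eight of ten: this step lies inside that span.

The barrier at B3LYP-D3(BJ)/def2-SVP with the class's median added came within 1.2 kcal/mol of the barrier at B3LYP-D3(BJ)/def2-TZVP in eight of ten or more of these steps: allow for as much on a next step of the class.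

This step's own two misses: 4.7 kcal/mol with nothing added, 0.2 kcal/mol with the median added (7.5 kcal/mol against 7.3 kcal/mol); the second is within the allowance.

This step is itself among the 339 steps counted.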